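`C[C:5](=[C:9](N)N)[C@H:3](C)[OH:4]`

Which of the bonds C9-O4 and C3-O4 has to be made, and which has to be broken? Read it off the reaction as drawn: `C[C:5](=[C:9](N)N)[C@H:3](C)[OH:4]>>C/[C:5]([C:9](N)(N)[OH:4])=[CH:3]\C`. A carbon-oxygen bond forms, a carbon-oxygen bond breaks, a carbon-carbon single bond becomes a double bond and a carbon-carbon double bond becomes a single bond: this pattern the step shares with the other members of its class, steps that start from one molecule, all from two public data sets, all recomputed at one level. The sorting looks at the changing bonds and at which of them share an atom, at nothing beyond in the molecule; the members hold up to 10 non-hydrogen atoms.

What do you have on the left? One open-chain molecule with eight non-hydrogen atoms. Its four-carbon chain runs from a methyl group through C3 and C5 to C9. C3 is a stereocentre and bears a hydrogen, a methyl group and the hydroxyl oxygen O4. C5 bears a methyl group and is joined to C9 by the double bond. C9 bears two amino groups. How are O4 and C9 connected at the start? Through C3 and C5, three bonds apart.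

Now the answer to the opening question: C9-O4 forms and C3-O4 breaks. C5-C9 drops to a single bond, and C3-C5 rises to a double bond. At the saddle point, the reacting atoms C3, C5, C9 and O4 form a ring of four atoms.

What is new on the right? C3 is a doubly bonded carbon bearing a hydrogen and a methyl group, and it is a stereocentre no longer. C9 bears a hydroxyl group beside its two amino groups.

B3LYP-D3(BJ)/def2-SVP, gas phase, for energies, geometries and harmonic frequencies alike; in this class one molecule passes through the saddle point, and both barriers count from the minimum at the reactant end of the path. The energy that vibrations keep at absolute zero, the zero-point energy, differs between starting point and saddle point: that difference is added to the electronic barrier. A correction of -3.2 kcal/mol leads from this step's barrier of 52.0 kcal/mol in electronic energy to 48.8 kcal/mol with zero-point energy. Four in five of 284 counted steps of the class show a correction from -3.2 kcal/mol to -1.6 kcal/mol, median -2.5 kcal/mol; this step's correction lies at the lower end of that range. The rule to carry over: electronic barrier less 2.5 kcal/mol gives the barrier with zero-point energy, within 0.9 kcal/mol for at least four in five counted steps. Checked on this step itself: 49.5 kcal/mol from the rule, 48.8 kcal/mol from the calculation, a distance of 0.7 kcal/mol, inside the margin.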